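The step `C/[CH:8]=[N+:4]1\CCC(=O)[N-:6]1.C[N:5]=[CH2:1]>>C[C@H:8]1[N:4]2CCC(=O)[N:6]2[N:5](C)[CH2:1]1` has to make two new bonds, C8-C1 and N6-N5, while C8-N4 and C1-N5 each drop to a single bond. The step drawn here, read from left to right, is a 1,3-dipolar cycloaddition of an azomethine imine to an imine. This way round is one of two ways in which these two partners could add; calculation alone does not settle which way such partners take in an experiment. Here partner A is `C/[CH:8]=[N+:4]1\CCC(=O)[N-:6]1`, which bears N4, N6 and C8, and partner B is `[CH2:1]=[N:5]C`, which bears C1 and N5. Partner A contains a five-membered ring with a carbonyl group. The ring nitrogen N4 carries the positive formal charge and N6, bonded to the carbonyl carbon, carries the negative one. C8 stands outside the ring and bears a methyl group and one hydrogen. In partner B, C1 is a methylene end and N5 bears a methyl group. The product `C[C@@H]1CN(C)N2C(=O)CCN12` holds two five-membered rings that share one bond.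

How does the path run, and how long are the two new bonds at its saddle point? The path has a single stage, and the saddle point has a single imaginary frequency of 487i cm-1. The optimised structure has C8-C1 at 1.95 Å and N6-N5 at 2.25 Å at the transition state. The path ends with C8-C1 measuring 1.55 Å at the product end of the path and N6-N5 measuring 1.39 Å. The bond orders are of Wiberg's kind, in the IAO basis. How far has each new bond come? In the calculation, C8-C1 has made 54% of its change in bond order at the transition state, and N6-N5 has made 28% of its change in bond order. At the transition state, N6-N5 is less advanced than C8-C1. What of C8-N4 and C1-N5, both drawn double in the partners? They carry a bond order of 1.24 for C8-N4 at the transition state and a bond order of 1.47 for C1-N5. Where between reactants and product does this saddle point lie? This is a central transition state.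

How high is the climb to it? Unless something else is named, an energy here is an electronic energy at B3LYP-D3(BJ)/def2-SVP in the gas phase and a barrier is counted from the separated molecules. The barrier in electronic energy above the separated molecules in the gas phase, always with the saddle point and the minima on both sides as optimised at B3LYP-D3(BJ)/def2-SVP, comes to 9.1 kcal/mol at B3LYP-D3(BJ)/def2-SVP, 16.9 kcal/mol at B3LYP/6-31G(d), 10.9 kcal/mol at M06-2X/6-31G(d) and 15.7 kcal/mol at ωB97X-D/def2-TZVP. Which pair of frontier orbitals offers the route for electrons to pass between the partners? The gap from the HOMO of partner A to the LUMO of partner B at B3LYP-D3(BJ)/def2-SVP, 5.6 eV, and the gap from the HOMO of partner B to the LUMO of partner A at B3LYP-D3(BJ)/def2-SVP, 5.4 eV, are about the same. What does it cost to bend each partner into its shape at the saddle point? The electronic distortion energy of partner B at B3LYP-D3(BJ)/def2-SVP in the gas phase, 12.3 kcal/mol, is smaller than that of partner A, 19.5 kcal/mol. The two bent partners then meet with an electronic interaction energy of -22.8 kcal/mol between the two distorted partners at the transition state at B3LYP-D3(BJ)/def2-SVP in the gas phase. Where does the step end? The calculation arrives at a reaction energy that comes to -16.3 kcal/mol between the separate, relaxed molecules of the two sides, in electronic energy at B3LYP-D3(BJ)/def2-SVP in the gas phase.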